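A: Start at the reactant end, with every bond still as drawn: `C/[C:4](=[NH+:8]/[C-:5](C)C)[C@H:1](C)[NH2:7]`. The chain runs from C1 to C4, on to N8 and then to C5. C1 holds the amino nitrogen N7, a methyl group and a hydrogen. C4 is drawn with a double bond to N8, which bears the formal positive charge. C5 bears the formal negative charge and two methyl groups.

B: And the other end?

A: `C/[C:4]([NH:8][C:5](C)(C)[NH2:7])=[CH:1]/C`. The amino group now stands on C5. N8 is a neutral nitrogen with one hydrogen, joined by single bonds to both C4 and C5.

B: Then list the bonds.

A: C5-N7 forms. N7-C1 breaks. C4-C1 rises to a double bond. One nitrogen changes its carbon partner, and the whole event stays inside one molecule.

B: So N7 travels from one end of the chain C1, C4, N8, C5 to the other. My questions are these. Does N7 take hold of C5 while it still holds C1, or does it let go beforehand? Where on the way does the transition state lie? How high is the barrier?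

A: Two conventions are needed, then we walk. On bonding, bond orders are Wiberg bond orders in the IAO basis. On energies, the level is B3LYP-D3(BJ)/def2-SVP in the gas phase and the energies are given in electronic energy, unless something else is named; a barrier is counted from the minimum at the reactant end of the path.

B: Take a place where the contact between N7 and C5 can be judged against the bond of N7 to C1.

A: Both distances from N7 are worth reading there: at 25% of the stretch of the path in which the bonds change the electronic energy at B3LYP-D3(BJ)/def2-SVP in the gas phase is 36.2 kcal/mol above the minimum at the reactant end of the path, with C5-N7 at 2.20 Å (bond order 0.27), N7-C1 at 1.50 Å (0.94).

B: Where is the top of the path?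

A: The search for the saddle point says that the transition state lies at 36% of the stretch of the path in which the bonds change.

B: Beyond the top I want the same two bonds again, at a place where the hold of N7 on C1 can be checked.

A: Look at the amino nitrogen between its two carbons once more: at 75% of the stretch of the path in which the bonds change the electronic energy at B3LYP-D3(BJ)/def2-SVP in the gas phase is 24.1 kcal/mol above the minimum at the reactant end of the path, with C5-N7 at 1.56 Å (bond order 0.90), N7-C1 at 1.82 Å (0.45).

B: That leaves my question on the sequence of the two events.

A: Followed over the whole stretch, along the path N7-C1 lags behind C5-N7.

B: Is there a resting place between the arrival of the nitrogen at one carbon and its departure from the other?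

A: On the shape of the profile, the path runs in two stages through a single transition state, with no minimum between them.

B: Now the height, please.

A: For the climb itself the geometry's own method yields a barrier in electronic energy above the minimum at the reactant end of the path at B3LYP-D3(BJ)/def2-SVP in the gas phase that comes to 36.5 kcal/mol.

B: And with energies recomputed on the same geometries?

A: The second method returns a barrier in electronic energy above the minimum at the reactant end of the path at ωB97M-V/def2-TZVP//B3LYP-D3(BJ)/def2-SVP in the gas phase that comes to 28.9 kcal/mol.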